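The bonds to be made and broken can be read from the reaction as drawn, `F[B:5](F)[CH2:4]/[CH:8]=[CH:3]/Cl>>F[B:5](F)[C@H:3](Cl)[CH:8]=[CH2:4]`: B5-C3 forms and B5-C4 breaks. As drawn, from left to right, this step is a 1,3-borotropic shift of an allylboron compound. In the reactant, B5 carries two fluorine atoms and is attached to the methylene carbon C4; C4 is joined to C8, and C8 is doubly bonded to C3, which carries the chlorine atom. In the product, B5 with its two fluorine atoms stands on C3, so that C3 holds boron, chlorine, hydrogen and C8, and C4 has become the terminal methylene of a new double bond. In the same step C4-C8 rises to a double bond and C8-C3 drops to a single bond. The boron atom thus passes between the two ends of a three-carbon chain, and the chlorine atom stays where it was.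

These structures leave questions open. How high does the saddle point between them lie? How much does that height depend on the method applied to the same geometries? And where does the step end, relative to its start? A height needs a convention before it means anything. Unless something else is named, an energy here is an electronic energy at ωB97M-V/def2-TZVP on geometries from B3LYP-D3(BJ)/def2-SVP in the gas phase, and a barrier is counted from the reactant at its lowest located minimum. On that convention, the calculation finds a 34.9 kcal/mol barrier in electronic energy above the reactant at its lowest located minimum at ωB97M-V/def2-TZVP//B3LYP-D3(BJ)/def2-SVP in the gas phase.

That is one number for one saddle point, and the same saddle point carries others. The structures can stay fixed while the method for the energy changes. On the geometries optimised at B3LYP-D3(BJ)/def2-SVP, the saddle point's and those of the minima on both sides, the barrier in electronic energy above the reactant at its lowest located minimum in the gas phase comes to 35.3 kcal/mol at B3LYP-D3(BJ)/def2-SVP, 36.6 kcal/mol at B3LYP-D3(BJ)/6-31G(d), 35.4 kcal/mol at ωB97X-D/6-311+G(d,p) and 34.9 kcal/mol at ωB97M-V/def2-TZVP. Each alternative can also be read as a shift from the method that produced the geometries. Set against B3LYP-D3(BJ)/def2-SVP, B3LYP-D3(BJ)/6-31G(d)//B3LYP-D3(BJ)/def2-SVP raises the barrier, counted from the reactant at its lowest located minimum, by 1.3 kcal/mol, both in electronic energy in the gas phase. In the same way, set against B3LYP-D3(BJ)/def2-SVP, ωB97X-D/6-311+G(d,p)//B3LYP-D3(BJ)/def2-SVP moves the barrier, counted from the reactant at its lowest located minimum, by 0.1 kcal/mol, which counts as about the same, both in electronic energy in the gas phase.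

What remains is the end of the path. The step has a reaction energy in electronic energy between the minima at the two ends of the path at B3LYP-D3(BJ)/def2-SVP in the gas phase that comes to 2.2 kcal/mol. The step shows a reaction energy in electronic energy between the minima at the two ends of the path at ωB97M-V/def2-TZVP//B3LYP-D3(BJ)/def2-SVP in the gas phase that comes to 2.9 kcal/mol.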